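`C=[CH:9][NH:13][CH2:3][NH:11]C=O>>[NH:13]=[CH2:3].C=[CH:9][NH:11]C=O` is the first reaction, and `C[CH:6]([N:2]1C[CH2:12]1)[CH3:8]>>C[CH-:6][N+:2]1=[CH:12]C1.[CH4:8]` is the second reaction. When the open-chain formamide that gives up methanimine is set beside the ring amine that gives up methane, how do the two barriers stand to each other, first in electronic energy and then in free energy?

The first reaction starts from an open chain with a different group at each end. At one end stands a vinyl group, whose inner carbon is C9. At the other end stands a formyl group on N11. Between them the chain runs from C9 to N13, on to the methylene carbon C3, and on to N11. Each of the two nitrogens bears one hydrogen, and C3 bears two. Read as a whole, the molecule is a formamide whose nitrogen carries a methylene bridge to a second nitrogen, and that second nitrogen carries the vinyl group.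

Four bonds among these atoms change in the same step. N13-C9 breaks, which takes the vinyl group off N13. C3-N11 breaks as well, which cuts the methylene carbon away from the formamide nitrogen. N11-C9 forms, and the vinyl group now stands on N11. C3-N13 rises to a double bond. The reacting atoms C9, N13, C3 and N11 form a ring of four atoms at the transition state. At the end, C3 and N13 are methanimine, and N11 carries the vinyl group and the formyl group side by side. Every hydrogen stays on the atom that bore it at the start.

The second reaction starts from a saturated three-membered ring of N2 and two carbons, one of which is C12. N2 is the ring's one nitrogen and bears no hydrogen; its third bond goes to an isopropyl group. C6 is the central carbon of that group, and C8 is one of its two methyl carbons. H12 is one of the two hydrogens on C12.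

Three bonds here are drawn to break or form. C6-C8 breaks, which takes one methyl group off the isopropyl carbon. C12-H12 breaks as well, which takes a hydrogen off the ring. C8-H12 forms, and C8 with H12 is methane at the end. What remains of the amine keeps its three-membered ring, and the drawing now gives it a double bond from N2 to C12, a plus charge on N2 and a minus charge on C6. The starting amine carries no formal charge, so a pair of opposite charges is there at the end that was not there at the start.

Side by side, the drawings show some common ground. Each reaction breaks two bonds and forms one, and in each a carbon group moves off the atom that held it at the start. They part in much else. The first reaction begins with a carbonyl group, a carbon-carbon double bond and two nitrogens that bear hydrogen, all in an open chain. The second reaction begins with a saturated ring and ends with formal charges. In the first reaction carbon and nitrogen alone stand at the changing bonds. In the second reaction a hydrogen passes from one carbon to another.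

On the pairing of the open chain with the ring amine, one or more of the bonds that form or break in the second reaction end at a hydrogen atom, in the first reaction none does; both start from one molecule and end as more than one; the two are paired because their electronic barriers lie within 5.0 kcal/mol, their heavy atoms within three, they share no molecule and are not of one class.

Each barrier is counted from the minimum at the reactant end of the path; all stand at ωB97M-V/def2-TZVP on geometries from B3LYP-D3(BJ)/def2-SVP in the gas phase. Temperature 298.15 K; zero-point and thermal terms from a frequency calculation at B3LYP-D3(BJ)/def2-SVP.

The barrier of the first reaction, kind by kind, in kcal/mol: 92.6 (electronic energy), 90.2 (with zero-point energy), 89.8 (enthalpy), 91.3 (free energy, harmonic, 1 atm), 90.9 (free energy, low modes after Grimme, 1 M).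

From electronic energy to free energy, the second reaction's barrier in kcal/mol reads 91.9 (electronic energy), 85.4 (zero-point energy added), 86.0 (enthalpy), 84.9 (free energy, harmonic, 1 atm), 84.7 (free energy, low modes after Grimme, 1 M).

From 1 atm to 1 M neither free-energy barrier moves: in each reaction one species becomes one saddle point. The low modes' treatment after Grimme moves the first reaction's barrier by -0.4 and the second's by -0.2 kcal/mol in the last step, apart from the standard state.

In electronic energy the two barriers lie within 1.0 kcal/mol of each other; in free energy (low modes after Grimme, 1 M) the first reaction's is the higher by 6.2 kcal/mol. Zero-point energy changes the first reaction's barrier less the second's by +4.1, the step to enthalpy by -1.0, the step to free energy by +2.6 and the last step by -0.2 kcal/mol: +5.5 kcal/mol in all, from +0.7 kcal/mol in electronic energy to +6.2 kcal/mol in free energy (low modes after Grimme, 1 M); a plus raises the first reaction's barrier against the second's. Of the four steps zero-point energy moves the gap most; among pairs of this kind (a hydrogen at the changing bonds in one reaction alone; both from one molecule to more than one) chosen as this one is, computed alike, in which one step leads at all, it is that step in 81 of every 100; what zero-point energy gives, the step to enthalpy takes back in part. Zero-point energy shifts the second reaction's barrier by -6.5 and the first reaction's by -2.4 kcal/mol; the lower of the two steps is the second reaction's.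

C12-H12 sits in the second reaction on the three-membered ring, joining H12 to a ring carbon bonded directly to N2.

As drawn, the first reaction starts with eight bonds to hydrogen, the second with eleven. The first reaction has eight modes above 2,500 cm-1 in the reactant and eight at the saddle point; the second has eleven and ten; in both the first count equals the number of bonds to hydrogen atoms; in the second reaction one bond to hydrogen breaks, C12-H12, and one such mode is missing at the saddle point; in the first reaction none breaks and none is missing. Of the two zero-point steps the modes above 2,500 cm-1 give 0.0 in the first reaction and -4.3 kcal/mol in the second, the lower in the second reaction; all other modes together give -2.4 in the first and -2.2 kcal/mol in the second.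

In this pair, as in 82 of 100 of its kind, the lower zero-point step is that of the reaction with a hydrogen among the atoms whose bonds form or break; here every pair of the kind is counted, whichever step leads, and only the two zero-point steps are compared. In the second reaction one stretch of a bond to hydrogen, a mode above 2,500 cm-1, is there in the reactant and not at the saddle point: that of the bond that breaks; its zero-point energy comes off the barrier; the modes above 2,500 cm-1 put 4.3 kcal/mol between the two zero-point steps, and all other modes together close 0.2 kcal/mol of that gap again.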